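Which number do I quote as the barrier of this azide and alkene step?

Good question, and we start from the structures before any number: `COC(=O)[N:6]=[N+:9]=[N-:2].C[C:7](CO)=[CH2:5]>>COC(=O)[N:6]1[N:9]=[N:2][C@@:7](C)(CO)[CH2:5]1`. On the left, N6 carries a methoxycarbonyl group and is bonded to N9, and N9 is bonded to the terminal N2. In the alkene, C7 bears a methyl group and a hydroxymethyl group, while C5 is a methylene end with hydrogens alone. On the right, N6 is bonded to C5 and N2 to C7: two bonds form, and the atoms N6, N9, N2, C7 and C5 make up a ring of five. N6 keeps its methoxycarbonyl group in that ring, and C7 keeps both of its substituents. N6-N9 drops to a single bond, and C5-C7 drops to a single bond. The step drawn here, read from left to right, is a 1,3-dipolar cycloaddition of an azide to an alkene.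

So what is open? How high does the saddle point between the two ends stand? From which starting point is that height counted? Does the number stay the same when the level of theory changes, and when the surroundings change? Where does the step end up in energy? One saddle point can carry several numbers, all of them correct, so we take these questions one at a time.

Let us fix a convention. Unless something else is named, an energy here is an electronic energy at ωB97M-V/def2-TZVP on geometries from B3LYP-D3(BJ)/def2-SVP in the gas phase and a barrier is counted from the separated molecules. Under it, the calculation gives this step a barrier that comes to 22.3 kcal/mol in electronic energy above the separated molecules at ωB97M-V/def2-TZVP//B3LYP-D3(BJ)/def2-SVP in the gas phase.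

That count begins with the two molecules apart from each other. At the reactant end of the path, though, the two partners lie in a complex, and this minimum is a starting point of its own. The same saddle point then has a barrier that comes to 25.0 kcal/mol in electronic energy above the complex of the two partners at ωB97M-V/def2-TZVP//B3LYP-D3(BJ)/def2-SVP in the gas phase.

How far apart do the two zeros lie at the level that produced the geometries? Counted from the complex of the two partners the barrier in electronic energy at B3LYP-D3(BJ)/def2-SVP in the gas phase is 5.0 kcal/mol higher than counted from the separated molecules. One caution: in a basis of this size each partner borrows the other's basis functions once the two are close, which lowers the complex and the transition state by a few kcal/mol against the separated molecules (basis-set superposition).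

Now return to the separated molecules as the zero and hold the structures still. Only the level of theory changes from here on, and the same saddle point and the same minima receive new energies. With the saddle point and the minima on both sides kept as optimised at B3LYP-D3(BJ)/def2-SVP, the barrier in electronic energy above the separated molecules in the gas phase comes to 15.3 kcal/mol at B3LYP-D3(BJ)/def2-SVP, 19.8 kcal/mol at M06-2X/6-31G(d), 25.0 kcal/mol at M06-2X/def2-TZVP, 18.9 kcal/mol at PBE0-D3(BJ)/def2-TZVP and 22.3 kcal/mol at ωB97M-V/def2-TZVP.

Each of these values can also be read as a shift against the level that produced the geometries. With B3LYP-D3(BJ)/def2-SVP as the reference, M06-2X/6-31G(d)//B3LYP-D3(BJ)/def2-SVP gives a barrier, counted from the separated molecules, that is 4.5 kcal/mol higher, in electronic energy in the gas phase. Next in line, with B3LYP-D3(BJ)/def2-SVP as the reference, M06-2X/def2-TZVP//B3LYP-D3(BJ)/def2-SVP gives a barrier, counted from the separated molecules, that is 9.7 kcal/mol higher, in electronic energy in the gas phase. Last in this series, with B3LYP-D3(BJ)/def2-SVP as the reference, PBE0-D3(BJ)/def2-TZVP//B3LYP-D3(BJ)/def2-SVP gives a barrier, counted from the separated molecules, that is 3.6 kcal/mol higher, in electronic energy in the gas phase.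

Then come the surroundings of the molecules. Two solvents enter, each through two continuum models. The first solvent gives two comparisons. At B3LYP-D3(BJ)/def2-SVP, in electronic energy, a conductor-like polarizable continuum model of acetonitrile in place of the gas phase moves the barrier, counted from the separated molecules, by 0.8 kcal/mol: the two values count as about the same. At B3LYP-D3(BJ)/def2-SVP, in electronic energy, the SMD (solvation model based on density) continuum model of acetonitrile in place of the gas phase moves the barrier, counted from the separated molecules, by 0.6 kcal/mol: the two values count as about the same. The second solvent comes next. At B3LYP-D3(BJ)/def2-SVP, in electronic energy, a conductor-like polarizable continuum model of toluene in place of the gas phase moves the barrier, counted from the separated molecules, by 0.5 kcal/mol: the two values count as about the same. At B3LYP-D3(BJ)/def2-SVP, in electronic energy, the SMD (solvation model based on density) continuum model of toluene in place of the gas phase moves the barrier, counted from the separated molecules, by 1.0 kcal/mol: the two values count as about the same.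

One question remains: where does the step lead? The path ends at the product minimum, with the ring of five closed. The calculation finds a reaction energy that comes to -25.0 kcal/mol in electronic energy between the minima at the two ends of the path at B3LYP-D3(BJ)/def2-SVP in the gas phase. The calculation also yields a reaction energy that comes to -29.2 kcal/mol in electronic energy between the minima at the two ends of the path at ωB97M-V/def2-TZVP//B3LYP-D3(BJ)/def2-SVP in the gas phase.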